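On seeing `C[C:5]1=[CH:4][CH2:3][N:8]=[N:7]1` beside `C[C:5](=[N+:7]=[N-:8])[CH:4]=[CH2:3]`, the forecaster thought of a ring closure read backwards. The drawn ring has five atoms. In it the methylene carbon C3 is joined to N8, N8 is doubly bonded to N7, and N7 is joined to C5, the carbon that bears the methyl group. In the open form C3 is a terminal methylene end, and the two nitrogen atoms hang as a chain on C5. No hydrogen changes its place between the two drawings.

Which bonds have to change? As drawn, C3-N8 breaks. C3-C4 rises to a double bond, and C5-C4 drops to a single bond. C5-N7 rises to a double bond. The open form carries a formal positive charge on N7 and a formal negative charge on N8, where the ring carries none.

How high did the climb look from the structures alone? The forecaster reasoned that the ring should be the more stable side, because the open form would give up a single bond between carbon and nitrogen in exchange for a charge-separated group on C5. It thought that the methyl group on C5 would help the open form somewhat, and that the contact of the new double bond with the nitrogen chain would help it as well. The forecaster concluded that the opening should cost energy, and that the closure in the reverse direction should need a small push of its own. The forecaster expected the forward barrier to be these two contributions laid on top of each other.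

Where would the saddle point sit? The forecaster argued that a step which costs energy should have a transition state that looks like the open form. It expected the bond from C3 to N8 to be stretched beyond an ordinary single bond there, and it expected the saddle point to be late.

Now to the optimised structures, and to the geometry of the breaking bond. The ring starts with C3-N8 at 1.47 Å at the reactant end of the path. At the saddle point the reacting atoms form a ring of five atoms, with C3-N8 at 2.22 Å at the transition state and a single imaginary frequency of 530i cm-1. On this distance, the blind forecast of 2.15 Å for C3-N8 at the transition state was 0.07 Å too short, which counts as a hit.

What does the climb cost? For the energies, the level is ωB97M-V/def2-TZVP//B3LYP-D3(BJ)/def2-SVP in the gas phase and the energies are given in electronic energy, unless something else is named; a barrier is counted from the minimum at the reactant end of the path. On the course of the path, the path runs in one stage. The open form lies at a reaction energy of 17.4 kcal/mol in electronic energy between the minima at the two ends of the path at ωB97M-V/def2-TZVP//B3LYP-D3(BJ)/def2-SVP in the gas phase. Two other functionals were applied to the same structures: one yields a barrier of 33.5 kcal/mol in electronic energy above the minimum at the reactant end of the path at B3LYP-D3(BJ)/def2-SVP in the gas phase. The other yields a barrier of 40.8 kcal/mol in electronic energy above the minimum at the reactant end of the path at M06-2X/def2-TZVP//B3LYP-D3(BJ)/def2-SVP in the gas phase. The reference calculation arrives at a barrier of 41.1 kcal/mol in electronic energy above the minimum at the reactant end of the path at ωB97M-V/def2-TZVP//B3LYP-D3(BJ)/def2-SVP in the gas phase. The blind forecast of 28.0 kcal/mol for the barrier in electronic energy above the minimum at the reactant end of the path at ωB97M-V/def2-TZVP//B3LYP-D3(BJ)/def2-SVP in the gas phase was 13.1 kcal/mol too low.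

How do the bonds stand at the top? For this question, charges are IAO charges and bond orders are Wiberg bond orders in the IAO basis, at B3LYP-D3(BJ)/def2-SVP. The saddle point has a C3-N8 bond order of 0.44 at the transition state, and C3-N8 has made 62% of its change in bond order. Along the carbon chain it shows a C3-C4 bond order of 1.45 and a C5-C4 bond order of 1.43. On the nitrogen side there are a C5-N7 bond order of 1.21 and an N7-N8 bond order of 2.11. The charges at the two ends of the breaking bond can be followed as well: the ring has -0.18 e on C3 at the reactant end of the path and -0.13 e on N8. At the top stand -0.34 e on C3 at the transition state and -0.10 e on N8. As to the place of the saddle point on the path, the blind forecast that the transition state would be late holds: the transition state is late.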